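`C[C:3](=[S:8])[O:9][c:1]1cccc(-c2ncco2)c1`

Start with what sits on and next to the reacting atoms: C3 carries a methyl group, and C1 is a carbon of a benzene ring whose two neighbouring ring carbons each bear a hydrogen, while an oxazole ring stands meta to C1, in `C[C:3](=[S:8])[O:9][c:1]1cccc(-c2ncco2)c1>>C[C:3]([S:8][c:1]1cccc(-c2ncco2)c1)=[O:9]`. As drawn, from left to right, this step is a 1,3 shift of an aryl group from oxygen to sulfur in O-aryl thiono compounds. On the left-hand side the molecule is a thioacetate ester of a phenol: C3 has a double bond to S8 and a single bond to O9, and O9 links C3 to the ring carbon C1, which leaves S8 as a terminal atom. On the right-hand side the molecule is a thioacetate ester of a thiophenol: C3 has a double bond to O9 and a single bond to S8, and S8 links C3 to C1, which leaves O9 as the terminal atom. The new bond on the product side is C1-S8. The bond that is gone is C1-O9. In the drawing, O9-C3 rises to a double bond. C3-S8 drops to a single bond. The five-membered oxazole ring holds one nitrogen and one oxygen, and it is joined to the benzene ring through the carbon that lies between those two atoms. C3 bears no hydrogen on either side of the drawing.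

The energies are electronic, in the gas phase; the two levels differ in how the energy is computed, not in the structures: the geometries are those of B3LYP-D3(BJ)/def2-SVP; each reaction energy is taken between the reactant and the product, each at its lowest located minimum. From B3LYP-D3(BJ)/def2-SVP to B3LYP-D3(BJ)/def2-TZVP this step's reaction energy goes from -10.9 kcal/mol to -13.2 kcal/mol; that is a shift of -2.3 kcal/mol. Among the 253 steps counted for this class, the median shift is -2.4 kcal/mol and eight of ten fall between -2.9 kcal/mol and -2.2 kcal/mol; among those counted, this step lies inside that span. As to a further step of the class, take 2.4 kcal/mol off the value at B3LYP-D3(BJ)/def2-SVP, and the result estimates that step's reaction energy at B3LYP-D3(BJ)/def2-TZVP, give or take 0.5 kcal/mol, as far as that span reaches from the median; it is the shift's spread that the margin measures: how near either level comes to the true value is another matter. On this step: -10.9 kcal/mol less 2.4 kcal/mol gives -13.3 kcal/mol; at B3LYP-D3(BJ)/def2-TZVP the calculation gives -13.2 kcal/mol, a gap of 0.1 kcal/mol, inside the margin; the rule aside, 2.3 kcal/mol separates the value at B3LYP-D3(BJ)/def2-SVP from the value at B3LYP-D3(BJ)/def2-TZVP.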